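`O=c1o[c:4](C(F)(F)F)[cH:9][cH:8][cH:5]1.CS[C:3]#[CH:2]>>CS[C:3]1=[CH:2][C@@H:5]2C(=O)O[C@@:4]1(C(F)(F)F)[CH:9]=[CH:8]2`

`O=c1o[c:4](-c2ccccc2)[cH:9][cH:8][cH:5]1.CS[C:3]#[CH:2]>>CS[C:3]1=[CH:2][C@H:5]2C(=O)O[C@:4]1(c1ccccc1)[CH:9]=[CH:8]2`

As drawn, from left to right, either reaction is a Diels-Alder reaction of a 2-pyrone with an alkyne.

One group separates the two structures: C4 carries a trifluoromethyl group in the trifluoromethyl member and a phenyl group in the phenyl member. Everything else in the drawings is common to both, apart from the handedness of the products, which is arbitrary, as each reaction gives both enantiomers. The ring partner is a six-membered lactone, a pyrone, whose ring runs from the carbonyl carbon through the ring oxygen to C4, then on through C9, C8 and C5, and back to the carbonyl carbon. The other partner, identical in the two reactions, is a terminal alkyne: C2 bears hydrogen, and C3 bears a sulfur atom with a methyl group on it. In each reaction two bonds form, C5-C2 and C4-C3, and no bond is drawn as breaking. C2-C3 passes from a triple to a double bond, C9-C4 and C5-C8 each drop to a single bond, and C8-C9 rises to a double bond. The varied group stands on C4, an atom that gains a bond and also holds the ring oxygen. Each product is a bridged bicyclic lactone with C4 and C5 as bridgeheads, linked by three bridges: the ring oxygen with the carbonyl carbon, C9 with C8, and C3 with C2, the last two bridges each holding a double bond. The sulfur substituent remains on C3.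

No lower barrier is named where the two lie within 1.0 kcal/mol; a barrier means, for both members, the height above the separated molecules; the energies at both levels rest on the geometries optimised at B3LYP-D3(BJ)/def2-SVP; every barrier below is an electronic energy in the gas phase.

At M06-2X/def2-TZVP the barrier is 22.7 kcal/mol for the trifluoromethyl member and 21.3 kcal/mol for the phenyl member; between the two lies a gap of 1.4 kcal/mol, the phenyl member being the lower.

For the trifluoromethyl member the barrier at ωB97M-V/def2-TZVP is 22.4 kcal/mol, for the phenyl member it is 20.6 kcal/mol; the phenyl member's is the lower by 1.8 kcal/mol.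

Going from M06-2X/def2-TZVP to ωB97M-V/def2-TZVP, the barrier of the trifluoromethyl member moves by -0.3 kcal/mol, that of the phenyl member by -0.7 kcal/mol; taken as the phenyl member's barrier less the trifluoromethyl member's, the gap is -1.4 kcal/mol at M06-2X/def2-TZVP and -1.8 kcal/mol at ωB97M-V/def2-TZVP, a move of 0.4 kcal/mol.

Among 533 counted pairs that 315 reactions of the class form, barriers move by 0.5 kcal/mol in the median, gaps by 0.3 kcal/mol, each taken without its sign; in eight of ten pairs the gap moves by 0.6 kcal/mol at most; among the 319 pairs with a called gap at M06-2X/def2-TZVP the order is the same at ωB97M-V/def2-TZVP for 273, the other way round for none and too close to call for 46; this pair is one of those counted.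

If a further pair of this class is in question, what the gap is at M06-2X/def2-TZVP serves as the estimate at ωB97M-V/def2-TZVP, and 0.6 kcal/mol is what eight of ten keep within; a barrier by itself moves by 0.5 kcal/mol in the median, more than a gap (0.3 kcal/mol) but less than twice as far; none of these numbers says how accurate either level is.

This pair's gap moves by 0.4 kcal/mol, within the 0.6 kcal/mol that eight of ten keep; the order of the two holds, with the phenyl member the lower at M06-2X/def2-TZVP as at ωB97M-V/def2-TZVP.

How often such an estimate holds was counted on some computed cases of the class; for further cases it may hold less often.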